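Read from `c1ccc(C/[CH:9]=[S+:1]/[O-:7])cc1.CC(=O)[C:8]#[CH:6]>>CC(=O)[C:8]1=[CH:6][O:7][S:1][C@@H:9]1Cc1ccccc1`, the bonds to be made are C9-C8 and O7-C6, so two new bonds form. C9-S1 drops to a single bond, and the triple bond C8-C6 drops to a double bond. Nothing is drawn as breaking outright. The benzyl group stays on C9, the acetyl group stays on C8, and C6 keeps its hydrogen. S1 and O7 carry opposite formal charges in the left-hand molecule, and the product carries none. Its ring holds five atoms: C8, C6, O7, S1 and C9.

The step drawn here, read from left to right, is a 1,3-dipolar cycloaddition of a sulfine (a thiocarbonyl oxide) to an alkyne.

At the saddle point the reacting atoms form a ring of five atoms. How high is the barrier to that saddle point, and how far does the number differ from one level to another?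

The saddle point and the minima on both sides were optimised at B3LYP-D3(BJ)/def2-SVP. Every other level here is a single point on those geometries. The level is B3LYP-D3(BJ)/def2-SVP in the gas phase and the energies are given in electronic energy, unless something else is named; a barrier is counted from the separated molecules.

What does each single point do to the barrier? Start with the level that has another functional and another basis set. Set against B3LYP-D3(BJ)/def2-SVP, B3LYP/6-31G(d)//B3LYP-D3(BJ)/def2-SVP raises the barrier, counted from the separated molecules, by 10.6 kcal/mol, both in electronic energy in the gas phase.

The next level keeps that basis set and takes a different functional. Set against B3LYP-D3(BJ)/def2-SVP, M06-2X/6-31G(d)//B3LYP-D3(BJ)/def2-SVP raises the barrier, counted from the separated molecules, by 4.2 kcal/mol, both in electronic energy in the gas phase.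

The last level keeps this functional and takes another basis set. Set against B3LYP-D3(BJ)/def2-SVP, M06-2X/6-311+G(d,p)//B3LYP-D3(BJ)/def2-SVP raises the barrier, counted from the separated molecules, by 6.2 kcal/mol, both in electronic energy in the gas phase.

What barrier stands at each level, then? For the geometry's own level, the calculation has a 3.0 kcal/mol barrier in electronic energy above the separated molecules at B3LYP-D3(BJ)/def2-SVP in the gas phase. The opening single point comes to a 13.6 kcal/mol barrier in electronic energy above the separated molecules at B3LYP/6-31G(d)//B3LYP-D3(BJ)/def2-SVP in the gas phase. The second yields a 7.2 kcal/mol barrier in electronic energy above the separated molecules at M06-2X/6-31G(d)//B3LYP-D3(BJ)/def2-SVP in the gas phase. The third yields a 9.2 kcal/mol barrier in electronic energy above the separated molecules at M06-2X/6-311+G(d,p)//B3LYP-D3(BJ)/def2-SVP in the gas phase.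

What separates the two sides of the step, taking the levels in the same order? The geometry's own level yields a reaction energy of -76.6 kcal/mol in electronic energy between the separate, relaxed molecules of the two sides at B3LYP-D3(BJ)/def2-SVP in the gas phase. The opening single point comes to a reaction energy of -63.7 kcal/mol in electronic energy between the separate, relaxed molecules of the two sides at B3LYP/6-31G(d)//B3LYP-D3(BJ)/def2-SVP in the gas phase. Next stands a reaction energy of -78.7 kcal/mol in electronic energy between the separate, relaxed molecules of the two sides at M06-2X/6-31G(d)//B3LYP-D3(BJ)/def2-SVP in the gas phase. The closing single point has a reaction energy of -72.6 kcal/mol in electronic energy between the separate, relaxed molecules of the two sides at M06-2X/6-311+G(d,p)//B3LYP-D3(BJ)/def2-SVP in the gas phase. Outside that comparison, for steps of this kind the more reliable ωB97M-V/def2-TZVP puts the reaction energy about 10 kcal/mol higher than M06-2X/6-311+G(d,p) does, which would make it about -63 kcal/mol for this step. ωB97M-V/def2-TZVP also gives this step a barrier of 15.1 kcal/mol.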